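I put the two reactants side by side: `C=[C:9]=[O:1]` and `C[NH:8][CH3:5]`. The product is one molecule, `C=[C:9]([O:1][CH3:5])[NH:8]C`. I begin where the forecaster began. The forecaster pictured a four-centre rearrangement, in which the nitrogen would add to the ketene carbon while a methyl group would be handed to the oxygen. The forecaster thought that the hydrogen on nitrogen would be a spectator.

I check the bookkeeping on the drawn structures myself. N8-C9 forms. C5-O1 forms. C5-N8 breaks. The reacting atoms are O1, C5, N8 and C9, so the transition state holds a ring of four atoms. Good. That part is fixed.

Now the forecaster's reasoning on the cost. The forecaster held that the difficulty would lie in the methyl transfer. It reasoned that C5 should want its leaving nitrogen and its arriving oxygen on opposite sides, and that a ring of four atoms would bend that angle badly. The forecaster judged the attack of nitrogen on C9 to be cheap by itself. It reasoned that this bond could only be completed once the methyl had left nitrogen, since nitrogen would otherwise be a four-coordinate ammonium centre, so the events should be coupled. The forecaster concluded that the barrier would be governed by the methyl transfer and should stand above what a plain addition would cost.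

Then the geometry. The forecaster expected N8-C9 to be advanced at the saddle point, since the engagement of nitrogen with C9 was thought to activate the oxygen. The forecaster pictured the methyl group roughly between its two partners, and it guessed the distance C5-O1 on that picture. The forecaster judged that the saddle point would look like neither side, and it would call it central.

That is the forecast. Now the saddle point itself. I ask for the three distances in the ring. The calculation gives N8-C9 at 1.45 Å and C5-O1 at 2.16 Å and C5-N8 at 2.18 Å at the transition state.

Distances alone do not tell me how far each bond has changed. I need bond orders. A word on what they mean here: bond orders are Wiberg bond orders in the IAO basis and charges are IAO charges, at B3LYP-D3(BJ)/def2-SVP on the data set's geometries. The calculation gives an N8-C9 bond order of 0.96 at the transition state and a C5-O1 bond order of 0.39. For the breaking bond it gives a C5-N8 bond order of 0.40. On how far each forming bond has come: N8-C9 has made 84% of its change in bond order, and C5-O1 has made 40% of its change in bond order. For the breaking bond, C5-N8 has made 62% of its change in bond order. Over the whole set, on average the three forming and breaking bonds stand at 62% of their change in bond order. The calculation also gives a synchronicity of 0.82 at the transition state.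

Next the energies. I fix the convention: unless something else is named, an energy here is an electronic energy at B3LYP-D3/TZVP in the gas phase, and a barrier is counted from the separate reactants, each as the data set optimised it on its own. The energies are the RGD1 data set's own, at B3LYP-D3/TZVP; the set assigned the saddle point to this reaction with a trained classifier and reports no path followed from it at a DFT level; bond orders and charges are ours, at B3LYP-D3(BJ)/def2-SVP on the data set's geometries. How high is the saddle point? The calculation gives a barrier of 52.5 kcal/mol in electronic energy at B3LYP-D3/TZVP in the gas phase (above the separate reactants, each as the data set optimised it on its own). What does the product side bring? The calculation gives a reaction energy of -11.1 kcal/mol in electronic energy at B3LYP-D3/TZVP in the gas phase (between the molecules of the two sides, each as the data set optimised it on its own). For the way back it gives a 63.6 kcal/mol reverse barrier in electronic energy at B3LYP-D3/TZVP in the gas phase (above the product as the data set optimised it on its own).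

Now I go guess by guess. On the height of the saddle point: the blind forecast of 45.0 kcal/mol for the barrier in electronic energy at B3LYP-D3/TZVP in the gas phase (above the separate reactants, each as the data set optimised it on its own) came out 7.5 kcal/mol too low. On the bond from nitrogen to the ketene carbon: the blind forecast of 1.65 Å for N8-C9 at the transition state came out 0.20 Å too long. On the bond from the methyl carbon to oxygen: the forecast of 2.05 Å for C5-O1 came out 0.11 Å too short, which counts as a hit. On the look of the saddle point: the blind forecast that the transition state would be central does not hold: the saddle point is late.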